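Look at the groups on and next to the reacting atoms as you read this step: `c1c[c:4]([N+:7]#[C-:5])co1>>c1c[c:4]([C:5]#[N:7])co1`. The step drawn here, read from left to right, is a rearrangement of an isocyanide to a nitrile.

What do you see on the left? You see a furan ring of five atoms: one oxygen and four carbons. C4 is one of those ring carbons, and it is the one that bears the substituent. Its two ring neighbours are both carbons, each carrying one hydrogen. One of them is bonded to the ring oxygen. The other is bonded to the remaining ring carbon, which is in turn bonded to that oxygen. So the ring oxygen has no direct bond to C4.

And the substituent? It is joined to the ring through nitrogen: N7 is bonded to C4 and carries a formal positive charge. Beyond N7 stands C5, a terminal carbon with a formal negative charge, joined to N7 by a triple bond. C5 has no other neighbour in the reactant.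

Which bonds change? C4-N7 breaks and C4-C5 forms. What about the triple bond between that carbon and that nitrogen? It is drawn in both structures. The furan ring is drawn alike on both sides as well, and reactant and product hold the same atoms.

What is new in the product, `[N:7]#[C:5][c:4]1ccoc1`? C4 now bears C5 of a cyano group, N7 is the terminal atom, and neither of them carries a formal charge.

The geometries come from B3LYP-D3(BJ)/def2-SVP; the barriers, electronic energies in the gas phase, count from the reactant at its lowest located minimum. This step's barrier is 41.6 kcal/mol at B3LYP-D3(BJ)/def2-SVP and 38.8 kcal/mol at B3LYP-D3(BJ)/def2-TZVP: it moves by -2.8 kcal/mol. Its class, 192 steps computed alike, has a median of -2.8 kcal/mol for that change, with eight of ten from -3.4 kcal/mol to -2.5 kcal/mol: this step lies inside that span. In eight of ten or more of these steps the class's median, added to the barrier at B3LYP-D3(BJ)/def2-SVP, gave the barrier at B3LYP-D3(BJ)/def2-TZVP to within 0.6 kcal/mol: on a next step of the class computed alike allow for that much. On this step itself 41.6 kcal/mol with the median added gives 38.8 kcal/mol, 0.0 kcal/mol from the 38.8 kcal/mol at B3LYP-D3(BJ)/def2-TZVP: within that allowance.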